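`[CH2:8]=[N+:6]=[N-:9].C/[CH:7]=[CH:4]/C>>C[C@H:7]1[CH2:8][N:6]=[N:9][C@@H:4]1C`

`[CH2:8]=[N+:6]=[N-:9].CS(=O)(=O)/[CH:4]=[CH:7]/C>>CS(=O)(=O)[C@@H:4]1[N:9]=[N:6][CH2:8][C@H:7]1C`

Read from left to right, both reactions drawn here are of one class: each is a 1,3-dipolar cycloaddition of a diazo compound to an alkene.

The single change between the two structures is the group on C4: the methyl member carries a methyl group there, and the methylsulfonyl member carries a methylsulfonyl group, a sulfur with two oxygens and a methyl, bonded to C4 through the sulfur. Everything else in the drawings is the same. In both members one molecule is diazomethane, a chain of three heavy atoms: the carbon C8 with its two hydrogens, the central nitrogen N6 with a formal plus charge, and the end nitrogen N9 with a formal minus charge. The partner in both is an alkene with the double bond C7-C4, and C7 bears a methyl group. Two bonds form: C8-C7 at one end of the diazo chain and N9-C4 at the other. C7-C4 drops to a single bond, and C8-N6 drops to a single bond. The changed group sits directly on C4, an atom that gains a bond. Each product is a neutral ring of five atoms, C7, C8, N6, N9 and C4, with a double bond between the two nitrogens, a methyl group on C7 and the member's own group on C4.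

The two barriers have the same kind of zero: the separated molecules; both media use one set of geometries, optimised in the gas phase; every barrier below is an electronic energy at B3LYP-D3(BJ)/def2-SVP; a gap is called only where it is larger than 1.0 kcal/mol.

The barriers in the gas phase are 15.4 kcal/mol for the methyl member and 8.1 kcal/mol for the methylsulfonyl member; the methylsulfonyl member's is the lower by 7.3 kcal/mol.

In a conductor-like polarizable continuum model of acetonitrile, the methyl member has a barrier of 16.2 kcal/mol and the methylsulfonyl member one of 9.2 kcal/mol; between the two lies a gap of 7.0 kcal/mol, the methylsulfonyl member being the lower.

With the change of medium the methyl member's barrier moves by +0.8 kcal/mol and the methylsulfonyl member's by +1.1 kcal/mol; the methylsulfonyl member's barrier less the methyl member's makes a gap of -7.3 kcal/mol before the change and of -7.0 kcal/mol after, a move of 0.3 kcal/mol.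

Over 122 counted pairs, made of 141 reactions of this class, barriers move by 0.8 kcal/mol in the median, gaps by 0.5 kcal/mol, each taken without its sign; in eight of ten pairs the gap moves by 1.1 kcal/mol at most; 101 of the pairs have a gap that is called in the gas phase: in the conductor-like model of acetonitrile the order is kept in 96 of these, turned round in none and too close to call in 5; this pair is among those counted.

For a further pair of this class, the gap in the conductor-like model of acetonitrile is estimated as the gap in the gas phase, plus or minus 1.1 kcal/mol in eight cases of ten; the barriers themselves move somewhat further: 0.8 kcal/mol in the median against 0.5 kcal/mol, less than twice as far; these numbers are on the change of medium alone, not on how true the continuum model is.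

This pair's own move of the gap, 0.3 kcal/mol, lies within the 1.1 kcal/mol that covers eight cases of ten; the pair's order holds: the methylsulfonyl member has the lower barrier in the gas phase and in the conductor-like model of acetonitrile.

How often such an estimate holds was counted on some computed cases of the class; for further cases it may hold less often.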